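Bonds to make and break in `C[C:1]([O:4][CH2:7][C:8](c1ccccc1Cl)=[CH2:5])=[S:2]>>C[C:1](=[O:4])[S:2][CH2:5][C:8](c1ccccc1Cl)=[CH2:7]`: S2-C5 forms and O4-C7 breaks. The reactant is an allylic ester of thioacetic acid, with sulfur as the double-bonded atom and the allylic part on oxygen. C1 carries a methyl group, a double bond to S2 and a single bond to O4. O4 is joined to the methylene carbon C7. C7 is joined to C8, the middle carbon of the allyl part, and C8 holds the terminal methylene carbon C5 by a double bond. C8 also bears a phenyl ring with chlorine on the ring carbon next to the point of attachment. S2, C1, O4, C7, C8 and C5 make up a ring of six atoms at the transition state, a chair. The double bonds move around that ring: S2-C1 drops to a single bond, C1-O4 rises to a double bond, C8-C5 drops to a single bond and C7-C8 rises to a double bond. The new compound is a thiol ester: C1 is a carbonyl carbon, S2 bears C5 as a methylene, and C7 is the terminal methylene.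

The numbers of 34 reactions of our own computing, each, as drawn, a [3,3] rearrangement of an O-allylic thiono compound to the S-allylic thiolo compound, drawn as one step, stand together on a card (a summary in numbers, counted over reactions of one class) of this reaction's class; all of them start from an O-allyl thionoacetate with a group on the middle carbon of the allyl part; for each the path counted is the one that passes through a chair-shaped saddle point. A barrier counts from the minimum at the reactant end of the path; all energies are electronic, at ωB97M-V/def2-TZVP//B3LYP-D3(BJ)/def2-SVP in the gas phase. With 33.3 kcal/mol as their median, eight of ten of the card's barriers fall between 32.5 kcal/mol and 35.9 kcal/mol. Estimating each member by the median of all the others gives a mean absolute error of 1.5 kcal/mol, and 76% of the members come out within two kcal/mol. The other members' median gives this reaction 33.2 kcal/mol. 33.7 kcal/mol is the barrier from this reaction's own calculation. Held against the range that eight in ten of the card's barriers fill, this barrier lies inside it. At 0.5 kcal/mol too low, the estimate's miss is smaller than the card's mean error of 1.5 kcal/mol. At the saddle point, S2-C5 spans 2.55 Å to 2.63 Å over the card's middle eight tenths, is estimated at 2.59 Å and calculated at 2.61 Å; O4-C7 spans 1.88 Å to 1.91 Å over the card's middle eight tenths, is estimated at 1.89 Å and calculated at 1.88 Å.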